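The bonds that have to be made and broken are named by the atom labels of the reaction as drawn, `C/C(c1cccnc1)=[C:7]1/[CH2:3][C:9](=O)[O:6]1>>CC(c1cccnc1)=[C:7]=[CH2:3].O=[C:9]=[O:6]`. As drawn, from left to right, this step is a loss of carbon dioxide from a 4-alkylidene beta-lactone to an allene. The reactant `C/C(=[C:7]1/[CH2:3][C:9](=O)[O:6]1)c1cccnc1` is a lactone with a four-membered ring of three carbons and one oxygen. Within that ring, C7 is bonded to O6 and to the methylene carbon C3, C3 is bonded to the carbonyl carbon C9, and C9 is bonded to O6. Outside the ring, C9 carries a doubly bonded oxygen, and C7 carries a double bond to a carbon bearing a methyl group and a pyridine ring, attached at the position meta to the ring nitrogen. Two bonds break: C3-C9 and O6-C7. No bond forms between atoms that stand apart in the reactant. The product side holds two separate molecules. C3-C7 rises to a double bond. In the allene `[CH2:3]=[C:7]=C(C)c1cccnc1`, C7 is the central carbon, C3 is a terminal methylene carbon, and the second double bond at C7 goes to the carbon bearing the methyl group and the pyridine ring. C9-O6 rises to a double bond. In carbon dioxide, `O=[C:9]=[O:6]`, C9 is the central carbon, and its second oxygen is the former carbonyl oxygen of the lactone. The comparison is of electronic energies in the gas phase; reaction energies are differences between the separate, relaxed molecules of the two sides; both levels are run on one set of geometries, from B3LYP-D3(BJ)/def2-SVP. The reaction energy of this step is -0.9 kcal/mol at M06-2X/def2-TZVP, 0.6 kcal/mol at ωB97M-V/def2-TZVP: the reaction energy shifts by +1.5 kcal/mol; so the reaction energy changes sign with the level. For this class (60 counted steps), the shift has its median at +1.5 kcal/mol; +1.3 kcal/mol to +2.1 kcal/mol holds eight of ten; this step, one of those counted, lies inside that span. On a further step of the class, add 1.5 kcal/mol to the value at M06-2X/def2-TZVP, and the result estimates that step's reaction energy at ωB97M-V/def2-TZVP, allowing 0.6 kcal/mol, as far as that span reaches from the median; that margin is on the change of level alone. Worked on this step, -0.9 kcal/mol plus 1.5 kcal/mol makes 0.6 kcal/mol: the value at ωB97M-V/def2-TZVP, to the tenth.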